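Notes to self on the ring expansion `O[C:2]([CH:7]1N=[CH:6]1)=[CH2:3]>>O[C:2]1=[CH:7]N=[CH:6][CH2:3]1`. What the forecaster could see: the two drawn structures, the list of bonds that change, the level and the medium. What it could not see: any number of the calculation, meaning no energy, no length, no bond order.

The structures themselves are quick to read. The reactant `[CH2:3]=[C:2](O)[CH:7]1[CH:6]=N1` has a three-membered ring made of C7, the nitrogen and C6, with the carbon-nitrogen double bond at C6. C7 carries C2, which bears the hydroxyl group and is double-bonded to the methylene carbon C3. The product `O[C:2]1=[CH:7]N=[CH:6][CH2:3]1` is a five-membered ring. Between the two pictures C7-C6 breaks and C3-C6 forms. In the drawings C3-C2 drops to a single bond and C2-C7 rises to a double bond. The reacting atoms C2, C3, C6 and C7 make a ring of four atoms at the transition state.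

Now the forecast. The forecaster reasoned that the small ring would give up a lot of energy once C7-C6 lengthened. It reasoned that the nitrogen next to C7 and C6 would stabilise electron deficiency at C6 and electron richness at C7. The forecaster thought that the hydroxyl group on C2 would make C3 a good nucleophilic end for attack on C6. Since it judged the breaking bond weak and the forming bond helped by this polarisation, it expected a barrier under that of the all-carbon analogue. For the geometry, the forecaster expected C7-C6 to be stretched a good deal and C3-C6 to be still long, since it thought that cleavage would run ahead of formation in shifts of this kind. The forecaster weighed an advanced break against an immature new bond and concluded that the transition state would be central.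

Next, the calculation, geometry before energy. The saddle point shows lengths of 1.68 Å for C7-C6 and 1.99 Å for C3-C6 at the transition state. A note on terms: by bond order is meant the Wiberg bond order in the IAO basis, by charge the IAO charge, at B3LYP-D3(BJ)/def2-SVP on the data set's geometries. The calculation gives a bond order of 0.60 for C7-C6 at the transition state and a bond order of 0.51 for C3-C6. The two bonds that only change order come out with a bond order of 1.23 for C3-C2 and a bond order of 1.38 for C2-C7. On how far each has come: C7-C6 stands at 40% of its change in bond order, and C3-C6 stands at 51% of its change in bond order. By this measure, the forecast that cleavage would run ahead of formation does not hold. As an average, the two forming and breaking bonds have made 45% of their change in bond order on average. For the polarisation question the calculation gives C6 with a charge of 0.10 e, C3 with a charge of -0.42 e and C7 with a charge of -0.09 e.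

Convention for the energies: what follows is electronic energy at B3LYP-D3/TZVP in the gas phase wherever nothing else is named, with each barrier counted from the reactant as the data set optimised it on its own. The RGD1 data set gives the energies, at B3LYP-D3/TZVP; ours, on the set's geometries, are the bond orders and charges, at B3LYP-D3(BJ)/def2-SVP; the set assigned the saddle point to this reaction with a trained classifier, and it reports no path followed from it at a DFT level. The data set lists this step in the opposite direction: the side told here as the reactant is the one that it lists as the product, and the barrier told here is counted from the data set's own energies of the saddle point and of that side. The calculation gives a barrier of 54.9 kcal/mol in electronic energy at B3LYP-D3/TZVP in the gas phase (above the reactant as the data set optimised it on its own). Between the two sides it gives a reaction energy in electronic energy at B3LYP-D3/TZVP in the gas phase (between the molecules of the two sides, each as the data set optimised it on its own) that comes to -33.3 kcal/mol. For the way back it gives a reverse barrier in electronic energy at B3LYP-D3/TZVP in the gas phase (above the product as the data set optimised it on its own) that comes to 88.2 kcal/mol.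

Verdicts, item by item. On the barrier: the blind forecast of 27.0 kcal/mol for the barrier in electronic energy at B3LYP-D3/TZVP in the gas phase (above the reactant as the data set optimised it on its own) lies 27.9 kcal/mol under the calculated value. On the breaking bond: the blind forecast of 2.10 Å for C7-C6 at the transition state is 0.42 Å longer than the calculated value. On the forming bond: the forecast of 2.30 Å for C3-C6 is 0.31 Å longer than the calculated value. On the position of the transition state: the blind forecast that the transition state would be central holds: the saddle point is central.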